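Bonds to make and break in `COC(=O)C[NH2+:3][BH3-:6].COC[N:7]=[CH2:4]>>COC(=O)C[NH:3][BH2:6].COC[NH:7][CH3:4]`: H3-N7 and H6-C4 form, H3-N3 and B6-H6 break. The step drawn here, read from left to right, is a transfer of two hydrogens from an amine borane to an imine. The amine borane is `COC(=O)C[NH2+:3][BH3-:6]`. N3 carries H3, a second hydrogen, B6 and a methylene group whose other side is the methyl ester group. Formal charges as drawn: positive on N3, negative on B6. B6 carries three hydrogens, and H6 is one of them. The imine is `COC[N:7]=[CH2:4]`. C4 is a methylene end, double-bonded to N7, and N7 carries a methoxymethyl group. Note for later: the two hydrogens that change partner start on neighbouring atoms, N3 and B6, and end on neighbouring atoms, N7 and C4. C4-N7 drops to a single bond. The products are `[BH2:6][NH:3]CC(=O)OC` and `[CH3:4][NH:7]COC`: in the first the formal charges are gone, with one hydrogen on N3 and two on B6; in the second C4 is a methyl carbon and N7 is an amine nitrogen bearing the former H3. In the steps of this class two molecules meet at the saddle point; either barrier is a height above the separated molecules; energies, harmonic frequencies and geometries are from B3LYP-D3(BJ)/def2-SVP, gas phase. The zero-point energy is the vibrational energy left at absolute zero; the saddle point's share less the starting point's is added to the electronic barrier. On this step a correction of -1.0 kcal/mol links the electronic barrier, 3.0 kcal/mol, to the barrier with zero-point energy, 2.0 kcal/mol. Four in five corrections among 113 counted steps of this class fall between -1.9 kcal/mol and -0.8 kcal/mol; the median is -1.4 kcal/mol; the step told here lies inside that range. Once 1.4 kcal/mol was taken off, the electronic barrier came within the margin, 0.6 kcal/mol, of the barrier with zero-point energy in at least four of five counted steps; estimate a further step likewise. Here: 3.0 kcal/mol less 1.4 kcal/mol leaves 1.6 kcal/mol, against 2.0 kcal/mol computed: 0.4 kcal/mol apart, inside the margin. B3LYP-D3(BJ)/def2-SVP puts this step's electronic barrier too low: on the same geometries ωB97M-V/def2-TZVP gives 12.8 kcal/mol.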